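In the reaction `O=C(C(F)(F)F)[C@:1]1(C(F)(F)F)[CH2:2][C:5](=O)[O:7]1>>O=[C:5]=[O:7].O=C(C(F)(F)F)[C:1](C(F)(F)F)=[CH2:2]`, the drawing places a trifluoromethyl group and a trifluoroacetyl group on C1, two hydrogens on C2, and an exocyclic carbonyl oxygen on C5.

As drawn, from left to right, this step is a loss of carbon dioxide from a beta-lactone ([2+2] cycloreversion to an alkene).

The reactant `O=[C:5]1[CH2:2][C@:1](C(=O)C(F)(F)F)(C(F)(F)F)[O:7]1` is a cyclic ester with a four-membered ring, and it also holds a ketone outside that ring. Its ring atoms are linked in the sequence C1, C2, C5, O7, with O7 closing back onto C1. The carbon atom C1 carries no hydrogen, and the drawing specifies its configuration.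

On the product side stand two molecules. The first, `O=[C:5]=[O:7]`, is carbon dioxide, in which C5 is doubly bonded to O7 and to the exocyclic oxygen of the reactant. The second, `[CH2:2]=[C:1](C(=O)C(F)(F)F)C(F)(F)F`, is a trifluoromethyl ketone with a terminal alkene, in which C1 is the substituted alkene carbon and C2 is the methylene end; this molecule has no stereocentre. Its carbon-carbon double bond and its ketone carbonyl are joined through one single bond, a conjugated arrangement.

The bond C2-C5 breaks, and the bond C1-O7 breaks. No pair of atoms that is unbonded in the reactant is bonded in the products. The ring bond C2-C1 rises to a double bond, and the ring bond O7-C5 rises to a double bond. In terms of neighbours, C1 and C2 each have four in the reactant and three in the alkene, C5 has three in the reactant and two in carbon dioxide, and O7 has two in the reactant and one in carbon dioxide.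

Only the level of the energy changes: the geometries are those of B3LYP-D3(BJ)/def2-SVP; reaction energies are differences between the separate, relaxed molecules of the two sides; the energies are electronic, in the gas phase.

From M06-2X/def2-TZVP to ωB97M-V/def2-TZVP this step's reaction energy goes from -17.1 kcal/mol to -15.0 kcal/mol; the shift is +2.1 kcal/mol.

Over 172 counted steps of this class, the same change of level shifts the reaction energy by +1.9 kcal/mol in the median, by +1.2 kcal/mol to +2.3 kcal/mol in eight of ten; this step is among those counted and lies inside that span.

For a further step of this class, the reaction energy at ωB97M-V/def2-TZVP is estimated as the one at M06-2X/def2-TZVP plus 1.9 kcal/mol, give or take 0.7 kcal/mol, as far as that span reaches from the median; it is the shift's spread that the margin measures: how near either level comes to the true value is another matter.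

On this step: -17.1 kcal/mol plus 1.9 kcal/mol gives -15.2 kcal/mol; at ωB97M-V/def2-TZVP the calculation gives -15.0 kcal/mol, 0.2 kcal/mol away, inside the margin.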